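How far can the median of a class stand in for one of its members? The question is taken up with a single rearrangement, and the structures come before the numbers.

The reactant is `C/[N:3]=[C:9](/C)[C@H:4](N)[OH:1]`, an open chain in which N3 and C9 are joined by a double bond and C4, the neighbour of C9, carries the oxygen O1 and an amino group. The product is `C[N:3]1[C@:9](C)([OH:1])[C@H:4]1N`, where N3, C9 and C4 make up a ring of three atoms and O1 now sits on C9. Reading one drawing against the other, C4-N3 forms, C9-O1 forms and C4-O1 breaks, while C9-N3 drops to a single bond. The oxygen thus moves from one carbon to the next one, and the nitrogen takes its former place on C4. At the transition state the reacting atoms form a ring of four atoms.

By what is this reaction counted into a class, and over how many reactions do the numbers run? The class is defined by the bonds that form, break and change their bond order (C4-N3 and C9-O1 form, C4-O1 breaks, and C9-N3 changes its bond order), by one reactant molecule and by the RGD1 data set, computed anew at B3LYP-D3(BJ)/def2-SVP; nothing else is shared by rule. The numbers of the class are counted over 47 of the reactions of this class from the RGD1 data set that we have computed anew, each with a path of our own that joins its two ends.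

The geometry is considered next. What lengths do the three bonds take at the saddle points of the class? For the closing bond to nitrogen the statistics give a median C4-N3 length of 2.21 Å at the transition states of the class. For the new bond to oxygen they give a median C9-O1 length of 1.72 Å and a 90th-percentile C9-O1 length of 2.02 Å. The bond that is given up spans a range marked by a 10th-percentile C4-O1 length of 1.67 Å and a 90th-percentile C4-O1 length of 2.28 Å.

How do these statistics translate into estimates for the present case? For the bond to nitrogen, the class card's estimate of 2.18 Å for C4-N3 at the transition state, made without this reaction, came out 0.21 Å too short. For the arriving oxygen, the class card's estimate of 1.72 Å for C9-O1 at the transition state, made without this reaction, came out 0.05 Å too long. For the departing oxygen, the class card's estimate of 2.18 Å for C4-O1 at the transition state, made without this reaction, came out 0.01 Å too long. The optimised saddle point itself has C4-N3 at 2.39 Å and C9-O1 at 1.67 Å and C4-O1 at 2.17 Å at the transition state. On the two bonds of the migrating oxygen, C4-O1 at the transition state, 2.17 Å, is longer than C9-O1, 1.67 Å.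

Lengths of different bonds say only so much about progress, and a second yardstick is needed: by bond order is meant the Wiberg bond order in the IAO basis, at B3LYP-D3(BJ)/def2-SVP. Which of the three bonds has come furthest? On that yardstick, at the transition state, C4-O1 is further along than C9-O1, and at the transition state, C4-N3 is less advanced than C9-O1. As to its place along the path, the saddle point is central.

Only now do the energies enter, and their convention has to be fixed: the level is ωB97M-V/def2-TZVP//B3LYP-D3(BJ)/def2-SVP in the gas phase and the energies are given in electronic energy, unless something else is named; a barrier is counted from the minimum at the reactant end of the path. The anchor supplied by the class is a median barrier of the class of 63.2 kcal/mol in electronic energy above the minimum at the reactant end of the path. What does the card say about this reaction when this reaction is withheld from it? In the result, the class card's estimate of 64.5 kcal/mol for the barrier in electronic energy above the minimum at the reactant end of the path at ωB97M-V/def2-TZVP//B3LYP-D3(BJ)/def2-SVP in the gas phase, made without this reaction, came out 4.7 kcal/mol too high. What reliability does the card show across its own set? The test yields a mean absolute error of 12.3 kcal/mol for the card's own estimate of the barrier in electronic energy (the median of the other members), each member left out in turn. The product side of this path is described by a reaction energy of 11.2 kcal/mol in electronic energy between the minima at the two ends of the path at ωB97M-V/def2-TZVP//B3LYP-D3(BJ)/def2-SVP in the gas phase. For the reaction itself the calculation finds a barrier of 59.8 kcal/mol in electronic energy above the minimum at the reactant end of the path at ωB97M-V/def2-TZVP//B3LYP-D3(BJ)/def2-SVP in the gas phase.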